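How high is the barrier for this step? Turn to the drawing. `[CoH:3]<-1(<-[CH2:4]=[CH:1]1[C@](O)(C)C[C@@H](/C=C(\C)CC(C=C(C)C)=O)O)(<-[C-]#[O+])(<-[C-]#[O+])<-[P:5](C)(c1ccccc1)C>>[Co:3]([C@H:1]([CH3:4])[C@](C[C@H](O)/C=C(\C)CC(=O)C=C(C)C)(O)C)(<-[C-]#[O+])(<-[C-]#[O+])<-[P:5](C)(c1ccccc1)C`. Co3 carries the hydride H3 and holds the alkene C1-C4 side-on, and C1 bears a carbinol carbon with a methyl group and a hydroxyl group, on a chain that ends in an enone. At the start Co3 holds dimethylphenylphosphine and two carbon monoxide ligands. Both geometries and energies rest on OrbMol v2, a neural network potential; OrbMol v2 imitates ωB97M-V/def2-TZVPD, and a small network trained at this level on similar steps corrected energies and geometries alike. At the start P5 stands beside H3 on Co3, and at the end it still stands beside H3. What happens here is a hydride shift from cobalt to the end carbon of a bound alkene. C4-H3 forms while Co3-H3 and Co3-C4 turn into an agostic contact. The drawing omits it, but at the end H3 and C4 are still held by Co3, an agostic contact.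

The forecaster saw the drawing, the kind of step, the method and a note on the starting form, and no number. The forecaster reasoned that the start was a saturated cobalt hydride and that insertion took away the donation of the side-on alkene, leaving an electron-poor alkyl that needed to regain some contact. It judged a leaning carbon-hydrogen bond from the new methyl group at C4 the likeliest such contact, with the nearby hydroxyl group as a possible alternative. It reasoned that the new C4-H3 bond and the bond from Co3 to C1 repaid much of what was lost, yet it expected the carbonyl ligands, strong acceptors, and the hindered secondary centre C1, beside a fully substituted carbinol carbon, to leave the step slightly uphill. It traced the barrier to the turn of the alkene into line with the bond from cobalt to hydrogen, at some cost in back-donation, and to the migration of H3 from beside the phosphine towards C4, while the bulky substituent on C1 swung past the methyl and phenyl groups of the phosphine. It judged that the donating phosphine made the hydride fairly mobile, and it expected a moderate barrier. It reasoned that a mildly uphill step would have a somewhat late saddle point, a leaning-hydrogen structure with H3 shared between Co3 and C4.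

What did the calculation give you? Barriers count from the starting form, as gas-phase electronic energy. The step climbs a barrier of 16.7 kcal/mol. The barrier belongs to a single initial conformer. Counted from the start, the final form is 6.2 kcal/mol higher. That leaves a return barrier of 10.5 kcal/mol. How did the forecast fare on these energies? For the barrier the guess was 13.0 kcal/mol, 3.7 kcal/mol too low. For end minus start the forecast stood at 3.0 kcal/mol, 3.2 kcal/mol too low.

And the moving hydrogen? C4-H3 runs from 1.62 Å in the transition state to 1.17 Å in the second minimum. At the saddle point Co3-H3 is 1.49 Å; it is 1.47 Å in the first minimum and 1.74 Å in the second minimum. Co3-C4 passes from 2.06 Å in the first minimum to 2.07 Å at the saddle point and to 2.20 Å in the second minimum. At the transition state Co3-C1 is 2.04 Å, in the second minimum 1.96 Å. In the first minimum C1-C4 is 1.40 Å, at the saddle point 1.42 Å, in the second minimum 1.50 Å. The angle Co3-H3-C4 measures 84° at the saddle, and the angle C1-Co3-H3 is 83° at the transition state. The alkene starts turned across the bond from Co3 to H3 and has not fully lined up at the saddle point. And the forecast for the saddle point? For C4-H3 at the saddle the guess, 1.62 Å, equals what was computed. The guess of 1.54 Å for Co3-H3 at the saddle point lay 0.05 Å too long.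

The complex was taken as a singlet throughout. Zero-point energy is left out of the electronic energies, and a hydrogen moves in this step. Forms with the ligands rearranged were not computed. No other reactive group of the molecule was tested. Only this step of the cycle was computed. Which carbon ends on cobalt was set by the drawing and not found by the calculation.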